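`CCc1ccccc1-[c:3]1[n:8][n:4][n:6](C)[n:1]1`

Reading the drawing first: C3 carries a benzene ring, and that ring has an ethyl group on the carbon right next to the one bonded to C3. N6 carries a methyl group. N8, N4 and N1 carry no substituent. The step as drawn: `CCc1ccccc1-[c:3]1[n:8][n:4][n:6](C)[n:1]1>>CCc1ccccc1[C:3]#[N+:1][N-:6]C.[N:8]#[N:4]`. The reactant is a neutral tetrazole, a five-membered ring of one carbon and four nitrogens. Going round it, C3 is bonded to N8 and N1, N8 to N4, N4 to N6, and N6 to N1. One molecule goes in, with no partner, and two come out. The ring is cut in two places: C3-N8 breaks, and N6-N4 breaks. N8 and N4 leave as dinitrogen, joined to each other by a triple bond in N4-N8. What remains is an open chain running C3, N1, N6. C3-N1 is a triple bond in this product, N1 bears a formal positive charge, and N6 bears a formal negative charge, the two charges cancelling over the neutral molecule.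

Of this reaction's class 35 reactions are computed by us and summarised on a card (the numbers of one class's reactions, counted together); each is, as drawn, a loss of dinitrogen from a 2-substituted tetrazole to a nitrile imine; without exception they start from a 2-methyl-5-phenyltetrazole with a group in the ortho position. Measured from the minimum at the reactant end of the path, every barrier here is an electronic energy at ωB97M-V/def2-TZVP//B3LYP-D3(BJ)/def2-SVP in the gas phase. The barriers on the card centre on a median of 50.4 kcal/mol and, for eight of ten, stay between 49.3 kcal/mol and 51.1 kcal/mol. For a member left out, the estimate by the others' median lies 0.6 kcal/mol from its calculated barrier on the mean; it comes within two kcal/mol for 100% of the members. The other members' median gives this reaction 50.4 kcal/mol. Computed, this reaction's barrier comes to 49.6 kcal/mol. This barrier lies inside the span in which eight of ten of the card's barriers lie. The estimate stands 0.8 kcal/mol too high, which is larger than the 0.6 kcal/mol that the card errs by on the mean. At the saddle point, C3-N8 spans 1.79 Å to 1.83 Å over the card's middle eight tenths, is estimated at 1.81 Å and calculated at 1.82 Å; N6-N4 spans 2.10 Å to 2.16 Å over the card's middle eight tenths, is estimated at 2.13 Å and calculated at 2.12 Å.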